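Which bonds have to be made and which broken in `COC(=O)[C:3]1=[CH:4][CH:2]=[CH:9]C1.c1coc([CH:7]=[O:8])n1>>COC(=O)[C@@:3]12C[C@@H:9]([CH:2]=[CH:4]1)[O:8][C@H:7]2c1ncco1`? Two have to form, C3-C7 and C9-O8, and a look at both sides shows no atom pair parting company. C7-O8 drops to a single bond. C3-C4 drops to a single bond, C2-C9 drops to a single bond, and C4-C2 rises to a double bond. The step drawn here, read from left to right, is a hetero-Diels-Alder reaction of a diene with a heterodienophile.

The structures stop there; they carry no energy. What has to be known is how high the saddle point between the two sides lies, and a sceptic asks straight away at what level that height was obtained. The saddle point is endo, and its reacting atoms form a ring of six atoms. That saddle point and the minima on both sides were optimised at B3LYP-D3(BJ)/def2-SVP. Every other level here is a single point on those geometries. Two questions stay open. How far does the barrier differ when the level differs and the geometries stay? And which sign does the reaction energy carry at each level?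

What follows is electronic energy at B3LYP-D3(BJ)/def2-SVP in the gas phase, with each barrier counted from the separated molecules, wherever nothing else is named. For the saddle point the calculation gives a 13.5 kcal/mol barrier at B3LYP-D3(BJ)/def2-SVP in the gas phase, in electronic energy, above the separated molecules.

What do the other levels make of the same saddle point? One single point brings a 23.5 kcal/mol barrier at B3LYP/6-31G(d)//B3LYP-D3(BJ)/def2-SVP in the gas phase, in electronic energy, above the separated molecules. A second, on the same basis set, brings a 13.7 kcal/mol barrier at M06-2X/6-31G(d)//B3LYP-D3(BJ)/def2-SVP in the gas phase, in electronic energy, above the separated molecules. A third comes to a 14.5 kcal/mol barrier at PBE0-D3(BJ)/def2-TZVP//B3LYP-D3(BJ)/def2-SVP in the gas phase, in electronic energy, above the separated molecules. Two further single points share one functional across two basis sets. One comes to a 19.1 kcal/mol barrier at ωB97X-D/6-311+G(d,p)//B3LYP-D3(BJ)/def2-SVP in the gas phase, in electronic energy, above the separated molecules. The other comes to a 20.8 kcal/mol barrier at ωB97X-D/def2-TZVP//B3LYP-D3(BJ)/def2-SVP in the gas phase, in electronic energy, above the separated molecules.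

Now the reaction energies, the second open question, taken in the same order. The geometry's own level supplies a reaction energy of -4.7 kcal/mol at B3LYP-D3(BJ)/def2-SVP in the gas phase, in electronic energy, between the separate, relaxed molecules of the two sides. The single points then supply a reaction energy of 4.2 kcal/mol at B3LYP/6-31G(d)//B3LYP-D3(BJ)/def2-SVP in the gas phase, in electronic energy, between the separate, relaxed molecules of the two sides. Beside it stand a reaction energy of -12.5 kcal/mol at M06-2X/6-31G(d)//B3LYP-D3(BJ)/def2-SVP in the gas phase, in electronic energy, between the separate, relaxed molecules of the two sides and a reaction energy of -8.1 kcal/mol at PBE0-D3(BJ)/def2-TZVP//B3LYP-D3(BJ)/def2-SVP in the gas phase, in electronic energy, between the separate, relaxed molecules of the two sides. The remaining pair consists of a reaction energy of -6.4 kcal/mol at ωB97X-D/6-311+G(d,p)//B3LYP-D3(BJ)/def2-SVP in the gas phase, in electronic energy, between the separate, relaxed molecules of the two sides and a reaction energy of -4.8 kcal/mol at ωB97X-D/def2-TZVP//B3LYP-D3(BJ)/def2-SVP in the gas phase, in electronic energy, between the separate, relaxed molecules of the two sides.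

How far does each barrier lie from the one at the geometry's own level? Take the same order once more. From B3LYP-D3(BJ)/def2-SVP to B3LYP/6-31G(d)//B3LYP-D3(BJ)/def2-SVP the barrier, counted from the separated molecules, rises by 10.0 kcal/mol; both barriers are in electronic energy in the gas phase. What about M06-2X/6-31G(d)? From B3LYP-D3(BJ)/def2-SVP to M06-2X/6-31G(d)//B3LYP-D3(BJ)/def2-SVP the barrier, counted from the separated molecules, moves by 0.2 kcal/mol: the two values count as about the same; both barriers are in electronic energy in the gas phase. And PBE0-D3(BJ)/def2-TZVP? From B3LYP-D3(BJ)/def2-SVP to PBE0-D3(BJ)/def2-TZVP//B3LYP-D3(BJ)/def2-SVP the barrier, counted from the separated molecules, moves by 1.0 kcal/mol: the two values count as about the same; both barriers are in electronic energy in the gas phase. That leaves the pair of single points that share one functional. From B3LYP-D3(BJ)/def2-SVP to ωB97X-D/6-311+G(d,p)//B3LYP-D3(BJ)/def2-SVP the barrier, counted from the separated molecules, rises by 5.6 kcal/mol; both barriers are in electronic energy in the gas phase. From B3LYP-D3(BJ)/def2-SVP to ωB97X-D/def2-TZVP//B3LYP-D3(BJ)/def2-SVP the barrier, counted from the separated molecules, rises by 7.3 kcal/mol; both barriers are in electronic energy in the gas phase.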